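We begin at the reactant end of the path, at the minimum, and we read the structures as drawn. The reaction, with the labels we will use all along, is `FC(F)(F)c1cccc([C@H:9]2[CH:1]=[CH:3][O:7]2)c1>>FC(F)(F)c1cccc(/[CH:9]=[CH:1]/[CH:3]=[O:7])c1`. The left-hand molecule holds a four-membered ring made of one oxygen and three carbons. Walking round it, O7 is bonded to C3, C3 carries a double bond to C1, C1 is bonded to C9, and C9 is bonded back to O7. C9 also carries one hydrogen and a benzene ring, and that benzene ring has the trifluoromethyl group at the position meta to C9. The step drawn here, read from left to right, is a four-electron ring opening of a 2H-oxete. On the right-hand side the four-membered ring is gone: O7, C3, C1 and C9 form an open chain, with the oxygen at one end and the benzene ring at the other.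

Let us go through the bonds on the board one at a time. O7-C9 breaks. O7-C3 rises to a double bond. C1-C9 rises to a double bond. C3-C1 drops to a single bond. One bond breaks in this step, and three others change their order. The benzene ring and the trifluoromethyl group stay as drawn on both sides.

Before we walk along the path, we fix our terms. What follows is electronic energy at B3LYP-D3(BJ)/def2-SVP in the gas phase wherever nothing else is named, with each barrier counted from the minimum at the reactant end of the path. By bond order is meant the Wiberg bond order in the IAO basis, by charge the IAO charge.

Our finger goes to O7-C9, the bond that breaks, and at 24% of the stretch of the path in which the bonds change the electronic energy at B3LYP-D3(BJ)/def2-SVP in the gas phase is 10.9 kcal/mol above the minimum at the reactant end of the path, with O7-C9 at 1.72 Å (bond order 0.77). Where on the stretch does the transition state lie? The transition state lies at 56% of the stretch of the path in which the bonds change, and judged by how far the bond changes have come, the transition state is central. How high is that saddle point? The calculation gives a barrier of 17.5 kcal/mol in electronic energy above the minimum at the reactant end of the path at B3LYP-D3(BJ)/def2-SVP in the gas phase. Beside it stands a barrier of 21.6 kcal/mol in electronic energy above the minimum at the reactant end of the path at ωB97M-V/def2-TZVP//B3LYP-D3(BJ)/def2-SVP in the gas phase. At what point is O7-C9 half changed? O7-C9 is half changed at 57% of the stretch of the path in which the bonds change. Does the path divide into stages? The path runs in one stage.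

Beyond the saddle point we stay with O7-C9, and at 93% of the stretch of the path in which the bonds change the electronic energy at B3LYP-D3(BJ)/def2-SVP in the gas phase is 6.5 kcal/mol above the minimum at the reactant end of the path, with O7-C9 at 2.24 Å (bond order 0.14). At 93% of that stretch the path is not yet at its end: the energy there lies 39.2 kcal/mol above the minimum at the product end of the path. For the step as drawn the calculation finds a -32.7 kcal/mol reaction energy in electronic energy between the minima at the two ends of the path at B3LYP-D3(BJ)/def2-SVP in the gas phase.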